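Three bonds concern us in `FC(F)[C:1](C(F)F)=[O+:5][O-:7].C1CC1C[OH:8]>>FC(F)[C:1](C(F)F)([O:5][OH:7])[O:8]CC1CC1`: C1-O8 and O7-H8 form, and O8-H8 breaks. Let us read the left side slowly. C1 carries two difluoromethyl groups and is doubly bonded to O5, which has a formal plus charge. O5 is joined to O7, which has a formal minus charge. The partner is an alcohol: O8 carries H8 and a methylene group, and that methylene group stands on a three-membered ring. Now the right side. C1 is bonded to both O5 and O8, and O7 carries the former H8, so the chain runs from C1 through O5 and O7 to the former H8. C1-O5 drops to a single bond. The charges are gone, and the three-membered ring and both difluoromethyl groups come through as drawn.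

The step drawn here, read from left to right, is an addition of the O-H bond of a single water or alcohol molecule across a carbonyl oxide, computed in the gas phase.

We take the saddle point and the minima on both sides as optimised at B3LYP-D3(BJ)/def2-SVP, and every other level is a single point on those structures. So our questions concern this one saddle point. How high is the barrier at each level? How far does the number differ from level to level? And what of the reaction energy? Unless the sentence names something else, read every energy as electronic energy at B3LYP-D3(BJ)/def2-SVP in the gas phase and every barrier as measured from the complex of the two partners.

Let us put the shifts on the board, one level at a time. To begin, with B3LYP-D3(BJ)/def2-SVP as the reference, M06-2X/6-311+G(d,p)//B3LYP-D3(BJ)/def2-SVP moves the barrier, counted from the complex of the two partners, by no more than 0.7 kcal/mol, in electronic energy in the gas phase: the two values count as about the same. Next on the board, with B3LYP-D3(BJ)/def2-SVP as the reference, PBE0-D3(BJ)/def2-TZVP//B3LYP-D3(BJ)/def2-SVP moves the barrier, counted from the complex of the two partners, by no more than 0.7 kcal/mol, in electronic energy in the gas phase: the two values count as about the same. Third, with B3LYP-D3(BJ)/def2-SVP as the reference, ωB97X-D/6-311+G(d,p)//B3LYP-D3(BJ)/def2-SVP gives a barrier, counted from the complex of the two partners, that is 2.1 kcal/mol higher, in electronic energy in the gas phase.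

Now we write down the barriers themselves, in the same order, with the geometry's own level at the head of the list. In the calculation, one set of structures, the saddle point and the minima on both sides as optimised at B3LYP-D3(BJ)/def2-SVP, gives a barrier in electronic energy above the complex of the two partners in the gas phase of 2.0 kcal/mol at B3LYP-D3(BJ)/def2-SVP, 2.7 kcal/mol at M06-2X/6-311+G(d,p), 2.7 kcal/mol at PBE0-D3(BJ)/def2-TZVP and 4.1 kcal/mol at ωB97X-D/6-311+G(d,p).

What, then, of the product end of the path? We start a fresh column with a reaction energy of -42.2 kcal/mol in electronic energy between the minima at the two ends of the path at B3LYP-D3(BJ)/def2-SVP in the gas phase. Beside it we write a reaction energy of -50.0 kcal/mol in electronic energy between the minima at the two ends of the path at M06-2X/6-311+G(d,p)//B3LYP-D3(BJ)/def2-SVP in the gas phase. The next entry is a reaction energy of -43.6 kcal/mol in electronic energy between the minima at the two ends of the path at PBE0-D3(BJ)/def2-TZVP//B3LYP-D3(BJ)/def2-SVP in the gas phase. The column closes with a reaction energy of -43.7 kcal/mol in electronic energy between the minima at the two ends of the path at ωB97X-D/6-311+G(d,p)//B3LYP-D3(BJ)/def2-SVP in the gas phase.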